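Let us put on the board what the forecaster could see, and what it could not. It had the two drawn structures, the list of bonds that change, the method and the medium. It had no energy, no length and no bond order from the calculation.

The reactant is `C[C@H]1C[O:7][CH2:6][O:4]1`, a ring of five atoms in which C6 sits between the two oxygens O4 and O7 and carries H6. The product is `C[C@@H](C[O+:7]=[CH-:6])[OH:4]`. Reading one against the other, C6-H6 breaks, O4-H6 forms, and C6-O4 breaks, so the ring opens. O4 ends as a hydroxyl oxygen on the carbon that bears the methyl group. C6 stays attached to O7 alone, drawn with a formal negative charge next to a formally positive O7. The three reacting atoms, C6, H6 and O4, make a ring of three atoms at the transition state.

From these drawings the forecaster reasoned toward a costly step. It reasoned that the hydrogen would have to leave a carbon with no acidity to speak of. It thought the receiving oxygen would be awkwardly placed, since that oxygen is tied to the very carbon being left. The forecaster argued that the product would give up the acetal arrangement and would carry separated charges with no solvent to help. The methyl group and the opening of the ring were expected to help only slightly. The forecaster assumed a product lying high above the reactant, and it concluded that the transition state should look like that product. The hydrogen was expected to be past the midpoint of its transfer, with O4-H6 somewhat stretched beyond an ordinary hydroxyl bond. The breaking ring bond was expected to be largely gone.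

Now we turn to the geometry. In the reactant the calculation gives C6-H6 measuring 1.10 Å at the reactant end of the path and C6-O4 measuring 1.41 Å. At the saddle point it gives 1.19 Å for O4-H6 and 1.32 Å for C6-H6 and 2.05 Å for C6-O4 at the transition state. We also want to know how far each bond has come, and for that we need a convention: the charges are IAO charges and the bond orders are of Wiberg's kind, in the IAO basis, at B3LYP-D3(BJ)/def2-SVP. On that footing, the three forming and breaking bonds have made 49% of their change in bond order on average at the transition state. For the two bonds that C6 gives up, the bond order of C6-H6 at the transition state, 0.48, and that of C6-O4, 0.50, are about the same. The bond that C6 keeps appears as O7-C6 with a bond order of 1.26 at the transition state. On the carbon itself the calculation puts 0.15 e on C6 at the reactant end of the path and -0.08 e on C6 at the transition state. As for the course of the path, the path has a single stage.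

Next we ask how high the climb is. A word on bookkeeping: energies are given in electronic energy at ωB97M-V/def2-TZVP//B3LYP-D3(BJ)/def2-SVP in the gas phase, unless something else is named, and a barrier is counted from the minimum at the reactant end of the path. The calculation gives an 81.0 kcal/mol barrier in electronic energy above the minimum at the reactant end of the path at ωB97M-V/def2-TZVP//B3LYP-D3(BJ)/def2-SVP in the gas phase. Across the whole step it gives a reaction energy of 61.8 kcal/mol in electronic energy between the minima at the two ends of the path at ωB97M-V/def2-TZVP//B3LYP-D3(BJ)/def2-SVP in the gas phase.

We can now go through the guesses one at a time. On the height: the blind forecast of 85.0 kcal/mol for the barrier in electronic energy above the minimum at the reactant end of the path at ωB97M-V/def2-TZVP//B3LYP-D3(BJ)/def2-SVP in the gas phase came out 4.0 kcal/mol too high. On the new bond to hydrogen: the blind forecast of 1.22 Å for O4-H6 at the transition state came out 0.03 Å too long, which counts as a hit. On the opening ring bond: the forecast of 2.00 Å for C6-O4 came out 0.05 Å too short, which counts as a hit. On the place of the saddle point along the path: the blind forecast that the transition state would be late does not hold: this is a central transition state.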